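`C[N+:8]([B-:4](F)(F)[CH2:7][C:6](c1ccccc1F)=[CH2:5])=[CH2:2]>>C[N:8]([B:4](F)F)[CH2:2][CH2:5][C:6](c1ccccc1F)=[CH2:7]`

`C[N+:8]([B-:4](F)(F)[CH2:7][C:6](c1cccc(C#N)c1)=[CH2:5])=[CH2:2]>>C[N:8]([B:4](F)F)[CH2:2][CH2:5][C:6](c1cccc(C#N)c1)=[CH2:7]`

One class holds both reactions shown: taken from left to right as drawn, either one is a transfer of the allyl group from boron to the imine carbon within the adduct of an allylborane with an imine, over a ring of six, giving an aminoborane.

Same in both: the reacting atoms and their labels, so one account of the bonds covers the pair. The left-hand side, in the 2-fluorophenyl member and the 3-cyanophenyl member alike, is a single molecule with two formal charges, N8 positive and B4 negative, and these two atoms are bonded to each other. N8 bears a methyl group and a double bond to the methylene carbon C2. B4 bears two fluorines and the methylene carbon C7. C7 is bonded to C6, which is double-bonded to the terminal methylene C5. The right-hand side is again one molecule, with no formal charge on any atom: B4 has its two fluorines and N8, N8 has its methyl group and C2, a chain runs N8, C2, C5, C6, and C7 is now the terminal methylene on C6.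

New on the right: the C5-C2 bond. Gone: the C7-B4 bond. C5-C6 drops to a single bond, C6-C7 rises to a double bond, and N8-C2 drops to a single bond.

The changed group is the aryl ring: 2-fluorophenyl in one member, 3-cyanophenyl in the other. On both sides it sits directly on C6, an atom whose bonds change. In the 2-fluorophenyl member the fluorine stands on the ring carbon one position from the carbon bonded to C6. In the 3-cyanophenyl member the cyano group stands on the ring carbon two positions from it.

The four reaction energies are electronic energies, computed for the gas phase; reaction energies are ranked with their signs, the more negative being the lower, and not ranked at 1.0 kcal/mol or less apart; reactants and products keep the structures optimised at B3LYP-D3(BJ)/def2-SVP, at whichever level their energy is computed; either member's reaction energy is a difference between the reactant and the product, each at its lowest located minimum: right-hand side less left-hand side.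

The 2-fluorophenyl member's reaction energy at B3LYP-D3(BJ)/def2-SVP amounts to -25.1 kcal/mol, the 3-cyanophenyl member's to -24.0 kcal/mol: a difference of 1.1 kcal/mol, and the 2-fluorophenyl member lies lower.

Taken at B3LYP-D3(BJ)/def2-TZVP, the reaction energy is -23.8 kcal/mol in the 2-fluorophenyl member's case and -23.1 kcal/mol in the 3-cyanophenyl member's; with a difference of 0.7 kcal/mol no lower member is named.

The difference, the 3-cyanophenyl member's reaction energy less the 2-fluorophenyl member's, is what a formal exchange would cost or give: the 3-cyanophenyl member's reaction forwards together with the 2-fluorophenyl member's backwards.

The step from B3LYP-D3(BJ)/def2-SVP to B3LYP-D3(BJ)/def2-TZVP changes the reaction energy of the 2-fluorophenyl member by +1.3 kcal/mol and that of the 3-cyanophenyl member by +0.9 kcal/mol; with its sign, the difference is +1.1 kcal/mol before and +0.7 kcal/mol after the change, 0.4 kcal/mol apart.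

From 134 reactions of this class 182 pairs were formed and counted: 0.4 kcal/mol is the median size of a difference's change, 0.9 kcal/mol that of a reaction energy's shift; in eight pairs out of ten the change is 0.8 kcal/mol or less; a lower member is named at B3LYP-D3(BJ)/def2-SVP in 102 pairs; at B3LYP-D3(BJ)/def2-TZVP that member stays lower in 90, gives way in none, and the call is too close in 12; this pair was itself counted for the class.

On a further pair from this class, carry the difference at B3LYP-D3(BJ)/def2-SVP over unchanged; eight times out of ten the difference at B3LYP-D3(BJ)/def2-TZVP lies within 0.8 kcal/mol of that; in 90 of the 102 ranked pairs the lower member stays the same; for a single reaction energy the median shift is 0.9 kcal/mol: at least twice a difference's 0.4 kcal/mol; the counts compare one setting with the other and give no verdict on either level.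

Carried over unchanged, this pair's difference would be off by 0.4 kcal/mol, within the 0.8 kcal/mol allowed; the ranking that can be given at B3LYP-D3(BJ)/def2-SVP, with the 2-fluorophenyl member lower, is too close to call at B3LYP-D3(BJ)/def2-TZVP.

How often such an estimate holds was counted on some computed cases of the class; for further cases it may hold less often.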